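`C[C:2](=[O:7])/[CH:5]=[CH:6]\[O:3][CH:8]=O>>C/[C:2]([O:7][CH:8]=O)=[CH:5]/[CH:6]=[O:3]`

`C[C:2](=[O:7])/[CH:5]=[CH:6]\[O:3][C:8](=O)c1cc(F)cc(F)c1>>C/[C:2]([O:7][C:8](=O)c1cc(F)cc(F)c1)=[CH:5]/[CH:6]=[O:3]`

The two reactions shown share their class: either one, taken from left to right as drawn, is a 1,5-shift of an acyl group between the two oxygens of an enol ester of a 1,3-dicarbonyl compound.

Notes to self. Both members share the same labelled atoms and the same bond changes; the difference lies in what C8 carries. Left-hand side of each: a methyl ketone, with C2 double-bonded to O7 and joined to C5, and a double bond between C5 and C6. C6 carries O3, the ester oxygen bonded to the carbonyl carbon C8. Right-hand side of each: C2 bears the methyl group and O7, and O7 is now the ester oxygen on C8, while C6 is an aldehyde carbon.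

On the right-hand side there is a bond the left-hand side lacks: O7-C8 forms. O3-C8 breaks and is gone. Along the chain, C2-C5 rises to a double bond and C6-O3 rises to a double bond, whereas O7-C2 drops to a single bond and C5-C6 drops to a single bond.

The one changed group is the substituent on C8: a hydrogen atom in the hydrogen member, and in the 3,5-difluorophenyl member an aryl ring bonded to C8 through a ring carbon. C8 is itself an atom whose bonds change, bonded to O3 on the left-hand side and to O7 on the right-hand side. The group sits directly on that atom on both sides. The two fluorine atoms stand further off, each on a ring carbon one atom removed from the carbon bonded to C8.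

A difference of 1.0 kcal/mol or less is too close to call; above that, the lower reaction energy is the more negative or less positive one; the reaction energies compared are electronic ones, for the gas phase; one definition serves both members: right-hand side less left-hand side, taken between the reactant and the product, each at its lowest located minimum; the same structures, those optimised at B3LYP-D3(BJ)/def2-SVP, are used at both levels.

For the reaction energy at B3LYP/def2-SVP the calculation returns 2.9 kcal/mol for the hydrogen member and 4.3 kcal/mol for the 3,5-difluorophenyl member: the hydrogen member is lower in reaction energy by 1.4 kcal/mol.

The reaction energies at B3LYP-D3(BJ)/def2-SVP are 2.7 kcal/mol (the hydrogen member) and 3.7 kcal/mol (the 3,5-difluorophenyl member); the two differ by 1.0 kcal/mol: too close to call.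

Subtracting the hydrogen member's reaction energy from the 3,5-difluorophenyl member's gives the energy of a formal exchange: the 3,5-difluorophenyl member's reaction forwards, the hydrogen member's backwards.

The shifts from B3LYP/def2-SVP to B3LYP-D3(BJ)/def2-SVP are -0.2 kcal/mol (the hydrogen member) and -0.6 kcal/mol (the 3,5-difluorophenyl member); with its sign, the difference is +1.4 kcal/mol before and +1.0 kcal/mol after the change, 0.4 kcal/mol apart.

Within the class (311 counted pairs from 235 reactions), a pair's difference changes by a median of 0.3 kcal/mol, against 0.6 kcal/mol for a reaction energy alone, both as sizes; in eight pairs out of ten the change is 1.0 kcal/mol or less; a lower member can be named at B3LYP/def2-SVP in 104 pairs: at B3LYP-D3(BJ)/def2-SVP the same member is lower in 61, the other in 2, and the call is too close in 41; this pair is part of that count.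

Given a further pair from this class, the difference at B3LYP/def2-SVP serves as the estimate at B3LYP-D3(BJ)/def2-SVP, to within 1.0 kcal/mol eight times out of ten; the ranking is kept in 61 of 104 ranked pairs; the 0.3 kcal/mol of a difference compares with 0.6 kcal/mol for a reaction energy on its own: at least double; the counts compare one setting with the other and give no verdict on either level.

For this pair the rule is off by 0.4 kcal/mol, a miss within the 1.0 kcal/mol that covers eight pairs in ten; at B3LYP/def2-SVP the lower reaction energy belongs to the hydrogen member; at B3LYP-D3(BJ)/def2-SVP the call is too close.

How often such an estimate holds was counted on some computed cases of the class; for further cases it may hold less often.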